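The bonds to be made and broken are read from the drawn reaction `C[C@H]1CC=C[C@H:5]1[OH:8]>>C[C@H]1CC=C[C:5]1=[O:8].[H][H]`. Sorted by what happens to the bonds, this step stands with steps that start from one molecule, from two public data sets, recomputed at one level, in which likewise a hydrogen-hydrogen bond forms, a carbon-hydrogen bond breaks, a hydrogen-oxygen bond breaks and a carbon-oxygen single bond becomes a double bond. The class takes in which changing bonds share an atom and leaves out all else in a structure; in size the members go up to 9 non-hydrogen atoms. H5-H8 has to form, C5-H5 and O8-H8 have to break, and C5-O8 rises to a double bond. The reactant is a cyclopentenol: a five-membered carbon ring with one carbon-carbon double bond, a methyl group on one ring carbon and a hydroxyl group on the ring carbon C5. C5 is a drawn stereocentre and carries four different partners: O8, H5, an alkene carbon of the ring and the ring carbon that holds the methyl group. O8 is bonded to C5 and H8 alone. The two hydrogen atoms to be lost stand on adjacent atoms, H5 on carbon and H8 on oxygen, one at each end of C5-O8. The step starts from this one molecule, and its reacting atoms are C5, H5, H8 and O8. At the saddle point these four atoms form a ring of four atoms. Two molecules are the products: dihydrogen, made up of H5 and H8, and a cyclopentenone in which C5 is a carbonyl carbon, bonded to O8, the alkene carbon and the methyl-bearing carbon, with O8 as the carbonyl oxygen. The two barriers are taken from the minimum at the reactant end of the path; one level serves throughout, B3LYP-D3(BJ)/def2-SVP, for geometries and harmonic frequencies too; free energies are for an ideal gas at 1 atm, 298.15 K; in this class one molecule passes through the saddle point. The Gibbs free energy of activation is the electronic barrier plus the changes in zero-point energy and thermal enthalpy, plus the entropy term, which is minus the temperature times the change in entropy. This step's barrier: 80.7 kcal/mol in electronic energy, 74.4 kcal/mol in free energy; the correction is -6.3 kcal/mol. In the 102 steps counted for this class the median correction is -5.9 kcal/mol, four in five from -6.9 kcal/mol to -5.4 kcal/mol; this step's correction lies inside that range. On a further step of the class take 5.9 kcal/mol off the electronic barrier and keep a margin of 1.0 kcal/mol: that held in at least four of five counted steps. On this step the rule predicts 74.8 kcal/mol, the calculation finds 74.4 kcal/mol, 0.4 kcal/mol away, inside the margin.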